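Before asking anything of the frontier orbitals, the names must be fixed: partner A is `[F-:5]`, which bears F5, and partner B is `[Br:3][CH2:7][CH:2]1CC1`, which bears H2, C2, Br3 and C7. Orbital energies are energies, and their convention has to stand ahead of them: barriers are counted from the complex of the two partners; the geometries were optimised in that medium too; unless something else is named they are given in electronic energy, in a conductor-like polarizable continuum model of acetonitrile, at B3LYP-D3(BJ)/ma-def2-SVP (no p functions on hydrogen). Which partner holds the electrons that move? The calculation puts the HOMO of partner A at -7.1 eV and the LUMO of partner B at -0.6 eV. For the opposite pairing it gives the HOMO of partner B at -7.6 eV and the LUMO of partner A at 4.3 eV. Which direction has the closer match? In the calculation, the gap from the HOMO of partner B to the LUMO of partner A, 11.9 eV, is larger than the gap from the HOMO of partner A to the LUMO of partner B, 6.6 eV.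

Now the structures. The whole step is `[F-:5].C1C[CH:2]1[CH2:7][Br:3]>>[FH:5].[Br-:3].C1C[C:2]1=[CH2:7]`. Partner A is a bare anion with a single atom. In partner B, C2 is a ring carbon of a three-membered ring; it carries H2 and the methylene carbon C7, and C7 carries Br3. The products show what has to happen. F5-H2 forms. H2-C2 breaks. C7-Br3 breaks, and bromide leaves as an anion. C2-C7 rises to a double bond, exocyclic to the ring. Four changes are drawn in one arrow; do they happen in one go? According to the calculation, the path runs in one stage, and its transition state has the anti shape. How do the two bonds to H2 relate along the way? The calculation finds that along the path H2-C2 and F5-H2 change together.

What does the saddle point look like? The starting values are needed as a reference: the calculation gives H2-C2 at 1.11 Å at the reactant end of the path and C7-Br3 at 2.00 Å. The saddle point itself shows lengths of 1.22 Å for F5-H2 and 1.35 Å for H2-C2 and 2.57 Å for C7-Br3 at the transition state. Lengths alone do not say how far each bond has come, and for that a convention is required: bond orders are Wiberg bond orders in the IAO basis and charges are IAO charges. On that scale F5-H2 has made 49% of its change in bond order at the transition state, H2-C2 has made 53% of its change in bond order, and C7-Br3 has made 60% of its change in bond order. How evenly are the changes spread? The calculation returns a synchronicity of 0.94 at the transition state. Where between the two ends does this point lie? By the calculation, the transition state is central.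

Has charge really passed in the direction the orbital gaps pointed to? The calculation finds that partner A has given up 0.31 e of charge at the transition state. Where does it arrive? The calculation places -0.15 e on Br3 at the reactant end of the path and then -0.68 e on Br3 at the transition state.

Only now the energies of the step. What does it cost to bring each partner into shape? In the calculation, the electronic distortion energy of partner B at B3LYP-D3(BJ)/ma-def2-SVP (no p functions on hydrogen) in a conductor-like polarizable continuum model of acetonitrile, 36.2 kcal/mol, is larger than that of partner A, 0.0 kcal/mol. What is returned when the two distorted partners meet? The calculation gives an electronic interaction energy of -17.6 kcal/mol between the two distorted partners at the transition state at B3LYP-D3(BJ)/ma-def2-SVP (no p functions on hydrogen) in a conductor-like polarizable continuum model of acetonitrile. Where does the step end? The calculation finds a reaction energy of 0.3 kcal/mol in electronic energy between the minima at the two ends of the path at B3LYP-D3(BJ)/ma-def2-SVP (no p functions on hydrogen) in a conductor-like polarizable continuum model of acetonitrile. How high is the climb? The calculation gives a 17.0 kcal/mol barrier in electronic energy above the complex of the two partners at B3LYP-D3(BJ)/ma-def2-SVP (no p functions on hydrogen) in a conductor-like polarizable continuum model of acetonitrile.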